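How does the step `COC(=O)[C@@]1(CO)C[C@:4]2(C)[N:8]=[N:5][C@H:2]1[N:7]=[N:9]2>>COC(=O)[C@@]1(CO)C[C:4](C)=[N:8][N:5]=[CH:2]1.[N:7]#[N:9]` run from its reactant end to its product end, and how high is its barrier?

C4 carries a methyl group and is bonded to N8, N9 and a ring methylene carbon. C2 carries one hydrogen and is bonded to N5, N7 and the quaternary carbon that bears the ester group and the hydroxymethyl group. N5 and N8 share a double bond, and N7 and N9 share another in the bridge that spans C2 and C4. C4-N9 and N7-C2 break, which releases N7 and N9 as dinitrogen. In the ring that remains, C4-N8 rises to a double bond, C2-N5 rises to a double bond, and N5-N8 drops to a single bond.

As drawn, from left to right, this step is a retro-Diels-Alder loss of dinitrogen from the bicyclic adduct of an azine and an alkene.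

The forecaster reasoned that the new triple bond of dinitrogen and a conjugated ring would make the step strongly exergonic. The transition state should therefore sit early. The loss of dinitrogen was thought to be a single pericyclic fragmentation with no intermediate, which would give one stage. The forecaster argued that the fully substituted C4 would stabilise developing positive or radical character better than C2. C4-N9 should therefore lengthen first, with N7-C2 following within the same stage. The forecaster reasoned that the stabilised fragments would bring the barrier below that of a simple bicyclic azo compound.

For the energies along the path, barriers are counted from the minimum at the reactant end of the path; unless something else is named they are given in electronic energy, in the gas phase, at B3LYP-D3(BJ)/def2-SVP. For the bond changes, the bond orders are of Wiberg's kind, in the IAO basis.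

Take the bridge bonds C4-N9 and N7-C2: 24% into the stretch of the path in which the bonds change, the electronic energy at B3LYP-D3(BJ)/def2-SVP in the gas phase stands at 8.5 kcal/mol above the minimum at the reactant end of the path; C4-N9 is 1.79 Å long (bond order 0.60), N7-C2 is 1.74 Å long (0.65).

Where does the transition state lie? The transition state lies at 28% of the stretch of the path in which the bonds change.

How high is that point? The climb comes out as a barrier of 11.2 kcal/mol in electronic energy above the minimum at the reactant end of the path at ωB97M-V/def2-TZVP//B3LYP-D3(BJ)/def2-SVP in the gas phase. The path's own profile has a barrier of 8.8 kcal/mol in electronic energy above the minimum at the reactant end of the path at B3LYP-D3(BJ)/def2-SVP in the gas phase. The blind forecast of 22.0 kcal/mol for the barrier in electronic energy above the minimum at the reactant end of the path at B3LYP-D3(BJ)/def2-SVP in the gas phase lies 13.2 kcal/mol over the calculated value.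

As for the place of the saddle point, the blind forecast that the transition state would be early does not hold: judged by how far the bond changes have come at the transition state, 41% on average (under 40% early, over 60% late), the transition state is central; the per cent of the stretch says where it lies on the way, which is another measure.

Do the two bonds change together or one after the other? The blind forecast that C4-N9 would change before N7-C2 along the path does not hold: along the path C4-N9 and N7-C2 change together. At the transition state, C4-N9 and N7-C2 are about equally far along. C4-N9 is half changed at 32% of the stretch of the path in which the bonds change, and N7-C2 is half changed at 35% of that stretch.

Regarding the profile as a whole, the blind forecast that the path would run in one stage holds: the path has a single stage.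

Back at C4-N9 and N7-C2, on the far side of the saddle point, 48% into the stretch of the path in which the bonds change, the electronic energy at B3LYP-D3(BJ)/def2-SVP in the gas phase stands at 2.4 kcal/mol above the minimum at the reactant end of the path; C4-N9 is 2.04 Å long (bond order 0.26), N7-C2 is 1.98 Å long (0.31).

The point at 48% of that stretch is not the path's end: its energy stands 36.5 kcal/mol above the minimum at the product end of the path. The step has a -34.1 kcal/mol reaction energy in electronic energy between the minima at the two ends of the path at B3LYP-D3(BJ)/def2-SVP in the gas phase.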